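At the reactant end of the path, before any bond has started to change, two separate molecules stand on the left of the arrow: `[CH:9]#[N+:4][NH-:6].C1C[C:5](=[O:2])CCO1>>C1C[C:5]2(CCO1)[NH:6][N:4]=[CH:9][O:2]2`. The step drawn here, read from left to right, is a 1,3-dipolar cycloaddition of a nitrile imine to a carbonyl group.

The nitrile imine is `[CH:9]#[N+:4][NH-:6]`, a chain of three heavy atoms, C9, N4 and N6. C9 is the carbon end; it carries one hydrogen and is joined to N4 by a triple bond. N4 is the central atom, has no hydrogen and bears the formal positive charge. N6 is the nitrogen end; it carries one hydrogen and bears the formal negative charge. Hydrogen is thus the sole substituent at either end, and no carbon group sits on the chain.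

The carbonyl partner is `C1C[C:5](=[O:2])CCO1`, a six-membered cyclic ketone. Its ring holds five carbons and one ether oxygen. C5 is the carbonyl carbon and bears no hydrogen; O2 is the carbonyl oxygen and lies outside the ring. On each side C5 is flanked by a methylene group, each of those is joined to a second methylene group, and these two carry the ring oxygen, which stands opposite C5 across the ring.

Two new bonds have to be made. C9-O2 forms between the carbon end of the chain and the carbonyl oxygen. N6-C5 forms between the nitrogen end of the chain and the carbonyl carbon. O2-C5 drops to a single bond. C9-N4 drops to a double bond. No bond breaks outright, and all the atoms of the two reactants stay in the one product.

The product is `C1C[C:5]2(CCO1)[NH:6][N:4]=[CH:9][O:2]2`, and it carries no formal charges. Its new five-membered ring runs from C9 through N4, N6, C5 and O2 back to C9. In that ring C9 and N6 each keep their hydrogen, while N4 has none. C5 now has four single bonds: to O2, to N6 and to its two methylene neighbours. It is therefore a spiro centre, the one atom shared by the new five-membered ring and the original six-membered ring, which still holds its ether oxygen. At the saddle point the reacting atoms C9, N4, N6, C5 and O2 form a ring of five atoms.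

At B3LYP-D3(BJ)/def2-SVP in the gas phase: electronic energies, counted from the complex of the two partners; a bond's progress is the share made of its change in Wiberg bond order between the path's two ends. 14.8 kcal/mol up to the saddle point, -43.5 kcal/mol from end to end of the path. The saddle point has C9-O2 at 2.10 Å (bond order 0.25) and N6-C5 at 2.15 Å (bond order 0.30). There the two forming bonds have come 27% of their way on the mean; in its class, 54 steps computed alike, the median is 26% and eight of ten lie between 25% and 29%: this step lies inside that span. These steps split at their median reaction energy, -42.9 kcal/mol: the more downhill half has its saddle points at a median of 26%, the other half at 27%: within a point of each other: in this class the two halves do not part; this step is of the more downhill half. Its class beside two others computed alike, in the order of their median reaction energies; each gives that median and the median of how far the bonds have come at the saddle points: this step's class, 54 steps: -42.9 kcal/mol, 26%; a loss of carbon dioxide from a beta-lactone ([2+2] cycloreversion to an alkene), 170 steps: -14.9 kcal/mol, 59%; a loss of dinitrogen from a diazirine to a carbene, 54 steps: +2.2 kcal/mol, 37%. Within 3 points of the median of this step's class: there lie eight of ten or more of its steps, and so much a next step of the class has to allow for. At the more reliable ωB97M-V/def2-TZVP the median reaction energy for the loss of dinitrogen from a diazirine to a carbene would be about -3 kcal/mol in place of +2.2 kcal/mol, so over half of the steps counted for it are downhill, not uphill.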